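What barrier does the step `CN(C)C(=O)c1cccc[c:3]1[N+:5]#[C-:7]>>CN(C)C(=O)c1cccc[c:3]1[C:7]#[N:5]` have in two kinds of calculation on one set of geometries, and what allowance does that give for a next step of its class?

In the reactant, ring carbon C3 carries the isocyano group through N5, and the ring carbon next to C3 carries the dimethylamide group through its carbonyl carbon. The step drawn here, read from left to right, is a rearrangement of an isocyanide to a nitrile.

The ring is a benzene ring of six carbon atoms; four of them bear hydrogen and the other two bear the substituents, side by side. In the isocyano group N5 is the inner atom and C7 the outer one. As drawn, N5 carries a formal positive charge and C7 a formal negative charge, and a triple bond joins the two. N5 has C3 as its other neighbour; C7 has N5 as its sole neighbour and bears no hydrogen. The amide group consists of a carbonyl carbon with its oxygen, bound to the ring, and a nitrogen that bears two methyl groups. The bonds of this group are the same on both sides of the arrow.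

Reactant and product are isomers: one molecule stands on each side, with the same atoms. Two bonds change, and both are at C3. C3-N5 breaks. C3-C7 forms. The triple bond between N5 and C7 is drawn on both sides, so these two atoms stay joined and the ring is attached at the other end of the unit. In the product `CN(C)C(=O)c1cccc[c:3]1[C:7]#[N:5]` the new bond is C3-C7: C3 now bears C7, and C7 carries N5 as the terminal atom of a cyano group, with both formal charges gone.

On geometries from B3LYP-D3(BJ)/def2-SVP throughout: electronic energies in the gas phase, with barriers from the reactant at its lowest located minimum. 42.0 kcal/mol at B3LYP/def2-SVP, 42.7 kcal/mol at B3LYP-D3(BJ)/def2-SVP: this step's barrier moves by +0.7 kcal/mol between the two. Among the 192 steps of its class computed alike the median move is +0.2 kcal/mol; between -0.1 kcal/mol and +0.4 kcal/mol lie eight of ten: this step lies over the upper end of that span. Between B3LYP/def2-SVP and B3LYP-D3(BJ)/def2-SVP the class's median move is small, +0.2 kcal/mol: on a next step of this class computed alike it is the allowance that counts: 0.3 kcal/mol around the barrier at B3LYP/def2-SVP with the median added, as in eight of ten or more of these steps. Held against this step: the sum, 42.2 kcal/mol, lies 0.5 kcal/mol from the barrier at B3LYP-D3(BJ)/def2-SVP, 42.7 kcal/mol: outside the allowance.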